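How high is the barrier for the saturated ring in our triazole compound? Here is the drawing, for you to follow along: `c1(SCC(c2cc3c(OCCO3)cc2)=O)[nH]n[c:4]([CH:3]2[CH2:7][CH2:1][CH2:5][CH2:6][CH2:2]2)n1`. The source of the geometries and energies is a neural network potential named OrbMol v2. The part that folds is the ring C3-C2-C6-C5-C1-C7, and its only substituent is the triazole, joined through the single bond C3-C4, while C2, C6, C5, C1 and C7 are plain methylene groups. The step is a cyclohexane ring leaving its chair. On its other carbon the triazole carries a sulfur arm, which runs through a methylene and a ketone to a benzene ring fused to a dioxane ring. The drawing leaves several things open. Where does C4 sit on C3 at the start? What shape does the ring reach? How does its pucker change along the way? What does the climb cost, and where does the step end? C4 on C3 is equatorial in the starting chair. The two minima are a chair and a twist-boat. In the chair the total pucker of the ring is 0.57 Å, at the saddle point 0.58 Å, in the twist-boat 0.79 Å. Energies are gas-phase electronic energy, counted from the starting form. The ring makes a climb of 11.0 kcal/mol to the saddle point. A single starting conformer stands behind the barrier. The step ends 6.3 kcal/mol above its start. The potential was trained to match ωB97M-V/def2-TZVPD. The energy profile also gives 4.7 kcal/mol for the reverse step. The inverted chair lies beyond this step and was left out.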